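`Cl[C:1]#[N+:8][O-:5].C[C:2](C)=[N:4]C(F)(F)F`

A chlorine atom sits on C1 of `Cl[C:1]#[N+:8][O-:5]`; in `C[C:2](C)=[N:4]C(F)(F)F`, two methyl groups sit on C2 and a trifluoromethyl group sits on N4. The two molecules combine to give `C[C:2]1(C)[O:5][N:8]=[C:1](Cl)[N:4]1C(F)(F)F`. As drawn, from left to right, this step is a 1,3-dipolar cycloaddition of a nitrile oxide to an imine. The nitrile oxide offers its two ends, C1 and O5, with N8 between them; N8 bears the formal positive charge and O5 the formal negative one. The imine offers the two atoms of its double bond, C2 and N4. Two bonds form: C1-N4 joins the chlorine-bearing carbon to the imine nitrogen, and O5-C2 joins the oxygen to the carbon bearing the methyl groups. In the same step, N4-C2 drops to a single bond, and the triple bond C1-N8 becomes a double bond. The new bonds close a ring of five atoms in the product, which carries no formal charges. C2 now bears O5 and N4 beside its methyl groups, C1 bears N4 beside its chlorine atom, and N4 has three single bonds.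

Geometries from B3LYP-D3(BJ)/def2-SVP; on them electronic energies in the gas phase, barriers from the separated molecules. The barrier of this step: 3.3 kcal/mol at B3LYP-D3(BJ)/def2-SVP; 7.6 kcal/mol at ωB97M-V/def2-TZVP; the move, +4.3 kcal/mol. That move has a median of +4.3 kcal/mol in its class (72 steps computed alike) and runs from +3.4 kcal/mol to +5.4 kcal/mol in eight of ten: this step lies inside that span. The barrier at ωB97M-V/def2-TZVP of a next step computed alike is estimated by its barrier at B3LYP-D3(BJ)/def2-SVP with the class's median added, give or take 1.1 kcal/mol: eight of ten or more of the counted steps lay inside. If nothing is added, this step's barrier at B3LYP-D3(BJ)/def2-SVP is 4.3 kcal/mol off the one at ωB97M-V/def2-TZVP; once the median is added the distance is 0.0 kcal/mol (the sum: 7.6 kcal/mol): within the allowance. This step belongs to the 72 steps counted.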